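`CCO[c:6]1nc[cH:8][n:2][n:7]1.Fc1ccccc1[C:3]#[CH:4]`

Student: In this step, what does each molecule bring, and which bonds are new on the product side?

Tutor: Look at the groups on the reacting atoms: C6 carries an ethoxy group, C8 and C4 each carry one hydrogen, and C3 carries a fluorophenyl ring, as the drawing shows: `CCO[c:6]1nc[cH:8][n:2][n:7]1.Fc1ccccc1[C:3]#[CH:4]>>CCO[c:6]1nc[cH:8][cH:4][c:3]1-c1ccccc1F.[N:2]#[N:7]`. The step drawn here, read from left to right, is a Diels-Alder reaction of a triazine or pyridazine with an alkyne in which dinitrogen leaves in the same kinetic step. From the saddle point the path followed at this level leads down to the aromatic ring and dinitrogen and passes the bicyclic adduct's geometry without stopping at a minimum.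

Take the left side molecule by molecule. The first, `CCO[c:6]1nc[cH:8][n:2][n:7]1`, is a six-membered ring of three carbon and three nitrogen atoms. N2 and N7 are neighbours in that ring, with N7 bonded to C6 and N2 bonded to C8. The third ring nitrogen has no label; it is bonded to C6 and to an unlabelled ring carbon that bears a hydrogen, and that carbon is bonded to C8. The second molecule, `[CH:4]#[C:3]c1ccccc1F`, is a terminal alkyne with a triple bond between C3 and C4. Its benzene ring has the fluorine on the carbon next to the one bonded to C3.

The right side also holds two molecules. The ring product, `CCO[c:6]1nc[cH:8][cH:4][c:3]1-c1ccccc1F`, is a pyridine, a six-membered ring with one nitrogen atom, and the other product, `[N:2]#[N:7]`, is dinitrogen, made of N2 and N7 joined by a triple bond. Two bonds are new: C6-C3 forms and C8-C4 forms. Two bonds are gone: C6-N7 breaks and N2-C8 breaks. The former alkyne carbons C3 and C4 are now neighbours in the pyridine ring, where the ethoxy group on C6 and the fluorophenyl ring on C3 stand on adjacent ring atoms.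

Both levels are run on one set of geometries, from B3LYP-D3(BJ)/def2-SVP; by reaction energy is meant the difference between the separate, relaxed molecules of the two sides; the comparison is of electronic energies in the gas phase. This step's reaction energy is -92.4 kcal/mol at B3LYP/def2-SVP and -97.2 kcal/mol at B3LYP-D3(BJ)/def2-SVP: the reaction energy shifts by -4.8 kcal/mol. For this class (296 counted steps), the shift has its median at -4.1 kcal/mol; -5.8 kcal/mol to -3.1 kcal/mol holds eight of ten; among those counted, this step lies inside that span. For a further step of this class, take 4.1 kcal/mol off the value at B3LYP/def2-SVP, and the result estimates that step's reaction energy at B3LYP-D3(BJ)/def2-SVP; 1.7 kcal/mol is the margin, as far as that span reaches from the median; the margin tells how well the one level can stand in for the other in this class, not how accurate either is. This step by the rule: -92.4 kcal/mol less 4.1 kcal/mol comes to -96.5 kcal/mol, where B3LYP-D3(BJ)/def2-SVP gives -97.2 kcal/mol, 0.7 kcal/mol away, inside the margin; without the median shift the two values lie 4.8 kcal/mol apart.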